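Let us begin with what the board shows. The 2-pyridyl member reacts as drawn here: `c1ccc([C@H:6]([F:3])[CH2:1][SiH3:9])nc1>>[F:3][SiH3:9].c1ccc([CH:6]=[CH2:1])nc1`. C6 carries F3 and the pyridine ring, and its neighbour C1 carries the silyl group through Si9. The other member is `COC(=O)c1ccc([C@@H:6]([F:3])[CH2:1][SiH3:9])cc1`, with the same fluorine on C6 and the same silicon on C1. Its ring on C6 is 4-(methoxycarbonyl)phenyl, with the ester group at the para position. In both members Si9-F3 forms, Si9-C1 breaks, C6-F3 breaks, and C1-C6 rises to a double bond. The one change we have made sits directly on C6, an atom that loses a bond, and the ester group stands further off within its ring.

The forecaster pictured a stretched C6-F3 bond with positive character gathering on C6. The forecaster reasoned that both rings would withdraw electrons from that carbon. By induction the 2-pyridyl ring should pull the harder of the two, and that alone would argue for a higher barrier. The ester group should have no way to reach the reacting atoms. The forecaster thought the ring nitrogen could swing its lone pair toward Si9 and lend it extra coordination. The forecaster concluded that this internal help would give the 2-pyridyl member the lower barrier despite the inductive pull. The forecaster expected a gap of a definite size between the two barriers.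

Unless something else is named, an energy here is an electronic energy at ωB97M-V/def2-TZVP on geometries from B3LYP-D3(BJ)/def2-SVP in the gas phase, and a barrier is counted from the reactant at its lowest located minimum. As to the order of the two members, the blind forecast that the 2-pyridyl member would have the lower barrier does not hold: the barrier in electronic energy above the reactant at its lowest located minimum at ωB97M-V/def2-TZVP//B3LYP-D3(BJ)/def2-SVP in the gas phase for the 4-(methoxycarbonyl)phenyl member, 31.0 kcal/mol, is lower than that for the 2-pyridyl member, 32.9 kcal/mol. The blind forecast of 3.0 kcal/mol for the gap by which the 2-pyridyl member would lie below the other, both barriers taken in electronic energy above the reactant at its lowest located minimum at ωB97M-V/def2-TZVP//B3LYP-D3(BJ)/def2-SVP in the gas phase, came out 4.9 kcal/mol too large. From one member to the other, the barrier in electronic energy above the reactant at its lowest located minimum at ωB97M-V/def2-TZVP//B3LYP-D3(BJ)/def2-SVP in the gas phase of the 4-(methoxycarbonyl)phenyl member lies 1.9 kcal/mol below that of the 2-pyridyl member.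

Now we look at each transition state, and the bond to ask about is C6-F3, on the atom that carries the changed group. One convention goes on the board here: charges are IAO charges and bond orders are Wiberg bond orders in the IAO basis, at B3LYP-D3(BJ)/def2-SVP. Then we set C6-F3 beside Si9-C1 in each member. At the transition state of the 2-pyridyl member, C6-F3 is further along than Si9-C1. At the transition state of the 4-(methoxycarbonyl)phenyl member, C6-F3 is further along than Si9-C1.

Where does each saddle point sit along the path? In the calculation, the transition state is central in both members. And how do the two members compare on the remaining measures at that point? The two members are about the same in the mean share of their change in bond order that the three forming and breaking bonds have made, the charge on Si9, the charge on C1, the charge on C6, the charge on F3 and the synchronicity, all at the transition state.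

Where does the step end? On that question, the reaction energy in electronic energy between the separate, relaxed molecules of the two sides at ωB97M-V/def2-TZVP//B3LYP-D3(BJ)/def2-SVP in the gas phase for the 2-pyridyl member, -12.8 kcal/mol, is higher than that for the 4-(methoxycarbonyl)phenyl member, -14.2 kcal/mol. Finally we set the two barriers side by side once again: the barrier in electronic energy above the reactant at its lowest located minimum at B3LYP-D3(BJ)/def2-SVP in the gas phase for the 4-(methoxycarbonyl)phenyl member, 32.2 kcal/mol, is lower than that for the 2-pyridyl member, 34.8 kcal/mol.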